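The forecaster reasoned that this step would be an extrusion of dihydrogen from the two carbons that flank the ring nitrogen. The reactant `C[CH2:5][N:2]1C[C@H:4]1C` carries an ethyl group on N2, and N2 belongs to a three-membered ring. C5 is the carbon of the ethyl group that is bonded to N2, and it bears H5. C4 is the ring carbon that bears a methyl group and H4. In the step, written with labels as `C[CH2:5][N:2]1C[C@H:4]1C>>C[CH-:5][N+:2]1=[C:4](C)C1.[H][H]`, C5-H5 breaks, C4-H4 breaks and H5-H4 forms. The reacting atoms H5, C5, N2, C4 and H4 make up a ring of five atoms at the transition state. The organic product `C[CH-:5][N+:2]1=[C:4](C)C1` is drawn with a negative formal charge on C5 and a positive one on N2, and with a double bond from N2 to C4 inside the small ring; the other product is `[H][H]`.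

The forecaster argued that two things should make the step costly. It reasoned that the two hydrogens would have to approach each other from separate carbons, and that the new bond between them would only partly pay for the two carbon-hydrogen bonds being given up. It thought that the product would itself lie high in energy, since a charge-separated species with a double bond inside a three-membered ring should be unstable. The forecaster held that the two methyl groups would help the developing charges only mildly. From a product expected to lie high above the reactant, the forecaster inferred that the transition state should come late. The bond between the two hydrogens was expected to be close to its final length there, and C5-H5 was expected to be stretched beyond a normal bond. The barrier was expected to be very high.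

The geometry comes before the energies. At the start the calculation gives a C5-H5 distance of 1.11 Å at the reactant end of the path and a C4-H4 distance of 1.10 Å. At the saddle point it gives H5-H4 at 0.89 Å and C5-H5 at 1.98 Å and C4-H4 at 1.72 Å at the transition state, and the free dihydrogen is reached with an H5-H4 distance of 0.77 Å at the product end of the path. Of the two carbon-hydrogen contacts, C4-H4 at the transition state, 1.72 Å, is shorter than C5-H5, 1.98 Å.

How far has each bond changed at this point? For the answer, by bond order is meant the Wiberg bond order in the IAO basis, by charge the IAO charge, at B3LYP-D3(BJ)/def2-SVP. The calculation finds that H5-H4 has covered 71% of the way to its product bond order at the transition state, and that C5-H5 has covered 78% of the way to its product bond order. For the third bond, C4-H4 has covered 73% of the way to its product bond order. The calculation also gives C5-N2 with a bond order of 1.36. As to the course of the path, the path runs in one stage, and along the path C4-H4 and H5-H4 change together.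

The energies need a convention: the level is ωB97M-V/def2-TZVP//B3LYP-D3(BJ)/def2-SVP in the gas phase and the energies are given in electronic energy, unless something else is named; a barrier is counted from the minimum at the reactant end of the path. The calculation gives a barrier of 89.1 kcal/mol in electronic energy above the minimum at the reactant end of the path at ωB97M-V/def2-TZVP//B3LYP-D3(BJ)/def2-SVP in the gas phase. For the step as a whole it gives a reaction energy of 77.4 kcal/mol in electronic energy between the minima at the two ends of the path at ωB97M-V/def2-TZVP//B3LYP-D3(BJ)/def2-SVP in the gas phase.

The guesses can now be taken one by one. On the height of the climb, the blind forecast of 95.0 kcal/mol for the barrier in electronic energy above the minimum at the reactant end of the path at ωB97M-V/def2-TZVP//B3LYP-D3(BJ)/def2-SVP in the gas phase came out 5.9 kcal/mol too high. On the place of the saddle point, the blind forecast that the transition state would be late holds: the transition state is late. On the new bond, the blind forecast of 0.95 Å for H5-H4 at the transition state came out 0.06 Å too long, which counts as a hit. On the bond from the ethyl carbon to its hydrogen, the forecast of 1.55 Å for C5-H5 came out 0.43 Å too short.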